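What is the barrier of this step, given that one saddle point can be quoted in several kinds of energy and from more than one zero?

In `[CH:6]#[N+:2][CH2-:9].CCC[C:3]#[N:5]>>CCC[C:3]1=[N:5][CH2:9][N:2]=[CH:6]1`, the bonds to be made are C6-C3 and C9-N5, and no bond breaks. Carbon C6 of `[CH:6]#[N+:2][CH2-:9]` joins C3 of `CCC[C:3]#[N:5]`, and the methylene end C9 joins N5. The triple bond C3-N5 of the nitrile is drawn as a double bond in the product, and so is the triple bond C6-N2 of the other partner. That product, `CCCC1=NCN=C1`, holds a five-membered ring that bears the propyl chain.

As drawn, from left to right, this step is a 1,3-dipolar cycloaddition of a nitrile ylide to a nitrile.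

How high is the saddle point? How does that height depend on the kind of energy? And how does it depend on the place where the count starts?

For the answer, the level is ωB97M-V/def2-TZVP//B3LYP-D3(BJ)/def2-SVP in the gas phase and the energies are given in electronic energy, unless something else is named; a barrier is counted from the separated molecules.

Bare electronic energy comes first, and here the calculation places the step at a barrier in electronic energy above the separated molecules at ωB97M-V/def2-TZVP//B3LYP-D3(BJ)/def2-SVP in the gas phase that comes to 9.4 kcal/mol.

Zero-point energy is the vibrational energy that a molecule keeps even in its lowest vibrational state. With this term included, the step has a barrier in electronic energy with zero-point energy above the separated molecules at ωB97M-V/def2-TZVP//B3LYP-D3(BJ)/def2-SVP in the gas phase that comes to 11.0 kcal/mol.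

The next kind of energy is enthalpy, which gives a barrier in enthalpy above the separated molecules at ωB97M-V/def2-TZVP//B3LYP-D3(BJ)/def2-SVP in the gas phase that comes to 10.3 kcal/mol.

Free energy is the next stop on the list, and the step shows a barrier in free energy (harmonic, 1 atm) above the separated molecules at ωB97M-V/def2-TZVP//B3LYP-D3(BJ)/def2-SVP in the gas phase that comes to 22.4 kcal/mol.

The treatment of the low modes is the next choice, and it gives a barrier in free energy (low modes after Grimme, 1 atm) above the separated molecules at ωB97M-V/def2-TZVP//B3LYP-D3(BJ)/def2-SVP in the gas phase that comes to 22.9 kcal/mol.

The standard state remains. The harmonic treatment now gives a barrier in free energy (harmonic, 1 M) above the separated molecules at ωB97M-V/def2-TZVP//B3LYP-D3(BJ)/def2-SVP in the gas phase that comes to 20.5 kcal/mol. The treatment of the low modes gives a barrier in free energy (low modes after Grimme, 1 M) above the separated molecules at ωB97M-V/def2-TZVP//B3LYP-D3(BJ)/def2-SVP in the gas phase that comes to 21.0 kcal/mol.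

What happens when the zero moves? The two partners also form a complex, and this minimum at the reactant end of the path is a starting point of its own. Counted from there, the step has a barrier in electronic energy above the complex of the two partners at ωB97M-V/def2-TZVP//B3LYP-D3(BJ)/def2-SVP in the gas phase that comes to 15.3 kcal/mol. Free energy, from the same starting point, gives a barrier in free energy (harmonic, 1 atm) above the complex of the two partners at ωB97M-V/def2-TZVP//B3LYP-D3(BJ)/def2-SVP in the gas phase that comes to 17.9 kcal/mol.

How far apart do the two zeros lie? Counted from the complex of the two partners the barrier in electronic energy at B3LYP-D3(BJ)/def2-SVP in the gas phase is 7.1 kcal/mol higher than counted from the separated molecules. Keep basis-set superposition in mind: with a double-zeta basis, partners that sit close use each other's basis functions, so the complex and the saddle point both come out a few kcal/mol too low relative to the separated molecules.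

Where does the step lead? The step has a reaction energy in electronic energy between the minima at the two ends of the path at B3LYP-D3(BJ)/def2-SVP in the gas phase that comes to -52.8 kcal/mol. The step shows a reaction energy in electronic energy between the minima at the two ends of the path at ωB97M-V/def2-TZVP//B3LYP-D3(BJ)/def2-SVP in the gas phase that comes to -56.4 kcal/mol.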